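The five-membered ring of `CC(C)(C)O[C@@H:4]1[CH:3]=[CH:5][CH2:7][S:6]1(=O)=O` is built from S6, C4, C3, C5 and C7. S6 carries two oxygens as well as the two ring carbons. C4, one neighbour of sulfur, bears a tert-butoxy group through its oxygen and is drawn as a stereocentre. C7, the other neighbour, is an unsubstituted methylene. C3 and C5 are joined by the double bond of the ring. In this step C4-S6 and C7-S6 break, and sulfur leaves with its two oxygens as sulfur dioxide. C3-C5 drops to a single bond. C4-C3 rises to a double bond and C5-C7 rises to a double bond. The four carbons C4, C3, C5 and C7 then form an open diene, with the tert-butoxy group on its end carbon C4.

From these structures one would expect a thermally allowed pericyclic fragmentation. The ring should open through a single transition state and no intermediate should appear. The path should run in one stage. The forecaster reasoned that the lone pair on the tert-butoxy oxygen would support C4 as its bond to sulfur stretched. C7 would have no such help, and C4-S6 should therefore lengthen before C7-S6. The forecaster assumed that the carbon-sulfur bonds would resist stretching, and it reasoned that the oxygen on C4 would lower the barrier somewhat. Both carbon-sulfur bonds would have to stretch before the diene and sulfur dioxide reached their final electronic form, so the transition state should be central.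

What the calculation can speak to is the path itself. The level is B3LYP-D3(BJ)/def2-SVP in the gas phase and the energies are given in electronic energy, unless something else is named; a barrier is counted from the minimum at the reactant end of the path. Bond orders are Wiberg bond orders in the IAO basis and charges are IAO charges. What to inspect at the start of this stretch is the pair of bonds to sulfur. At 1% of the stretch of the path in which the bonds change the electronic energy at B3LYP-D3(BJ)/def2-SVP in the gas phase is 3.0 kcal/mol above the minimum at the reactant end of the path, with C4-S6 at 1.96 Å (bond order 0.62), C7-S6 at 1.86 Å (0.73).

Where along the stretch does the saddle point stand? The transition state lies at 56% of the stretch of the path in which the bonds change. How high does it lie? The climb comes out as a 10.7 kcal/mol barrier in electronic energy above the minimum at the reactant end of the path at B3LYP-D3(BJ)/def2-SVP in the gas phase, next to a 23.1 kcal/mol barrier in electronic energy above the minimum at the reactant end of the path at ωB97M-V/def2-TZVP//B3LYP-D3(BJ)/def2-SVP in the gas phase. On the height of the climb, the blind forecast of 31.0 kcal/mol for the barrier in electronic energy above the minimum at the reactant end of the path at B3LYP-D3(BJ)/def2-SVP in the gas phase was 20.3 kcal/mol too high. The blind forecast that the transition state would be central holds: judged by how far the bond changes have come, the transition state is central.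

Do the two bonds to sulfur change together or one after the other? C4-S6 is half changed at 48% of the stretch of the path in which the bonds change, and C7-S6 is half changed at 64% of that stretch. C4-S6 is further along than C7-S6 at the transition state. As for the sequence, the blind forecast that C4-S6 would change before C7-S6 along the path has the numbers leaning its way: they put C4-S6 ahead, though not by enough on every measure for a firm call.

Past the saddle point, the same two bonds are again the ones to watch on the way toward the diene and sulfur dioxide. At 75% of the stretch of the path in which the bonds change the electronic energy at B3LYP-D3(BJ)/def2-SVP in the gas phase is 8.2 kcal/mol above the minimum at the reactant end of the path, with C4-S6 at 2.66 Å (bond order 0.12), C7-S6 at 2.34 Å (0.28). There remains the shape of the whole path. The blind forecast that the path would run in one stage holds: the path has a single stage.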